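Bonds to make and break, reading `O=[C:7]=[CH:1]Br.C1[CH:8]=[CH:4]1>>O=[C:7]1[C@H:1](Br)[C@H:4]2C[C@@H:8]12`: C1-C4 and C7-C8 form, and no bond breaks outright. As drawn, from left to right, this step is a [2+2] cycloaddition of a ketene with an alkene to a cyclobutanone. The ketene here is bromoketene, with C7 as its central carbon and C1 as its terminal carbon. The alkene is cyclopropene, with its ring double bond between C4 and C8. On the right stands one bicyclic ketone, a four-membered ring and a three-membered ring fused along one shared bond. That shared bond is C8-C4, which drops to a single bond. C1-C7 drops to a single bond as well. The pairing of ends is worth noting: C1, the terminal carbon with the bromine and one hydrogen, bonds to C4, and C7, the carbon with the oxygen, bonds to C8. C4 and C8 each carry one hydrogen. C7 ends as the carbonyl carbon of the four-membered ring. In the product, C1, C4 and C8 are drawn as stereocentres. Both reaction energies are differences between the separate, relaxed molecules of the two sides, product side less reactant side; energies, geometries and harmonic frequencies alike come from B3LYP-D3(BJ)/def2-SVP, gas phase; throughout this class two molecules become one. This step's reaction energy is -58.7 kcal/mol in electronic energy and -53.6 kcal/mol with zero-point energy: a correction of +5.1 kcal/mol. Zero-point energy is what vibrations hold even at absolute zero; one molecule made from two has more vibrations than the two had together. Whatever the class, over 22,029 computed steps in which two molecules become one, the largest with 28 non-hydrogen atoms, +4.5 kcal/mol is the median correction, and from +3.4 kcal/mol to +5.6 kcal/mol lie four in five; so a step of no known class is estimated by its electronic reaction energy plus 4.5 kcal/mol, with 1.1 kcal/mol as the margin. That count is mostly of cycloadditions, though, and a whole class of any kind can lie outside its margin. In this one class 85 steps are counted: median correction +4.1 kcal/mol, four fifths of them between +3.5 kcal/mol and +5.0 kcal/mol; the step told here stands over that range. For a further step of the class: add 4.1 kcal/mol to its electronic reaction energy to obtain the one with zero-point energy; margin 0.9 kcal/mol (how far that range reaches from its median); the margins told here describe the correction's spread, not the reaction energy's accuracy. Worked on this step, the rule by the count of molecules gives -54.2 kcal/mol; computed: -53.6 kcal/mol; 0.6 kcal/mol apart, inside the count's margin of 1.1 kcal/mol. By the class's median, -58.7 kcal/mol plus 4.1 kcal/mol, the estimate for this step is -54.6 kcal/mol: a gap of 1.0 kcal/mol to the computed -53.6 kcal/mol, outside the class's margin of 0.9 kcal/mol; the nearer estimate is the coarser one.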